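In `CO[B:7](OC)[CH2:2][C:6]#[C:9]c1cccnc1.[CH2:4]=[O:3]>>CO[B:7](OC)[O:3][CH2:4][C:9](c1cccnc1)=[C:6]=[CH2:2]`, two methoxy groups sit on boron B7 and a pyridine ring sits on the alkyne carbon C9. As drawn, from left to right, this step is a propargylboration of an aldehyde, in which the far end of the triple bond takes the carbonyl carbon over a ring of six. The left side holds two molecules. In the first, `CO[B:7]([CH2:2][C:6]#[C:9]c1cccnc1)OC`, B7 is bonded to the methylene carbon C2, C2 is bonded to C6, and C6 is triple-bonded to C9. The pyridine ring is joined to C9 through a ring carbon that has one further ring carbon between it and the ring nitrogen. C6 carries no substituent, and its only neighbours are C2 and C9. The second molecule, `[CH2:4]=[O:3]`, is formaldehyde: C4 bears two hydrogens and is double-bonded to O3. The right side holds one molecule, `[CH2:2]=[C:6]=[C:9]([CH2:4][O:3][B:7](OC)OC)c1cccnc1`, an allene whose three carbons are C2, C6 and C9. In this product C2 is a terminal methylene end, and C9 bears the pyridine ring and the methylene carbon C4. C4 is bonded to O3, and O3 is bonded to B7, which now carries three oxygens: those of the two methoxy groups and O3. Two bonds form: C9-C4 joins the formaldehyde carbon to the pyridine-bearing alkyne carbon, and B7-O3 joins boron to the formaldehyde oxygen. One bond breaks: C2-B7 is lost, and C2 has no bond to boron on the right side. C6-C2 rises to a double bond. C9-C6, a triple bond on the left, is a double bond on the right. O3-C4 drops to a single bond. The geometries come from B3LYP-D3(BJ)/def2-SVP and stay the same at both levels; electronic energies in the gas phase are used throughout; reaction energies are differences between the separate, relaxed molecules of the two sides. This step's reaction energy reads -49.6 kcal/mol at B3LYP-D3(BJ)/def2-SVP and -46.7 kcal/mol at ωB97M-V/def2-TZVP, a shift of +2.9 kcal/mol. In this class, with 34 steps counted, the shift has its median at +3.8 kcal/mol; +2.9 kcal/mol to +4.7 kcal/mol holds eight of ten; this step is among those counted and lies at the lower end of that span. As to a further step of the class, the reaction energy at ωB97M-V/def2-TZVP is estimated as the one at B3LYP-D3(BJ)/def2-SVP plus 3.8 kcal/mol; the margin is 0.9 kcal/mol (how far the span above reaches from its median); such a margin covers the move from one level to the other and says nothing of the error left at the second. Applied to this step, the rule turns -49.6 kcal/mol into -45.8 kcal/mol (plus 3.8 kcal/mol); the calculation at ωB97M-V/def2-TZVP has -46.7 kcal/mol; the difference, 0.9 kcal/mol, is inside the margin.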